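Start with the bonds to be made and the double bonds to be given up, as drawn: `C/[N+:4]([O-:6])=[CH:7]/C1CC1.NC(=O)[CH:8]=[CH2:1]>>C[N:4]1[O:6][CH2:1][C@H:8](C(N)=O)[C@@H:7]1C1CC1`. The step drawn here, read from left to right, is a 1,3-dipolar cycloaddition of a nitrone to an alkene. Two bonds form: C7-C8 and O6-C1. C7-N4 drops to a single bond, and C8-C1 drops to a single bond. Those four changes are the whole job; no bond is broken outright, and no hydrogen changes place.

Now the two molecules, as a chemist would lay them out on the page. The nitrone holds three reacting atoms in a row: C7 is doubly bonded to N4, and N4 is singly bonded to O6. N4 has a formal positive charge and O6 a formal negative charge. N4 also bears a methyl group. C7 bears one hydrogen and a cyclopropyl group, a three-membered carbon ring that stays as drawn. The alkene partner is acrylamide. C1 is its methylene end, with two hydrogens, and C8 bears one hydrogen and a primary amide group, attached through the carbonyl carbon. The amide stays as drawn as well.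

The pairing in the drawing is specific: the oxygen of the nitrone joins the methylene end, and the carbon of the nitrone joins the carbon that bears the amide. Every atom of both molecules ends up in one product, with no by-product to remove. That product is a neutral five-membered ring made of N4, O6, C1, C8 and C7, with C7 and C8 drawn as defined stereocentres.

Counted from the separated molecules: electronic energies, gas phase, geometries from B3LYP-D3(BJ)/def2-SVP throughout. This step's numbers are for its exo transition state. This step's barrier reads 16.6 kcal/mol at B3LYP/def2-SVP and 6.2 kcal/mol at B3LYP-D3(BJ)/def2-SVP, a move by -10.4 kcal/mol. The 299 steps of its class computed alike show -8.6 kcal/mol in the median for that change, eight of ten between -10.1 kcal/mol and -7.3 kcal/mol: this step lies under the lower end of that span. For a next step of this class computed alike: add the class's median to the barrier at B3LYP/def2-SVP and allow for 1.5 kcal/mol: so near the sum came to the barrier at B3LYP-D3(BJ)/def2-SVP in eight of ten or more of these steps. For this step the sum did not come within the allowance: 8.0 kcal/mol, 1.8 kcal/mol from its barrier at B3LYP-D3(BJ)/def2-SVP.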